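Note to self, so I can retrace this one later. The forecaster could see the structures, the bonds that change, the level, the medium and what was asked; it could see no number from the calculation. The reaction in front of it: `COC(=O)[N-:7][N+:5](C)=[CH2:6].C/[CH:4]=[CH:3]/C=O>>COC(=O)[N:7]1[N:5](C)[CH2:6][C@@H:4](C)[C@@H:3]1C=O`. The step drawn here, read from left to right, is a 1,3-dipolar cycloaddition of an azomethine imine to an alkene. Partner A is `[CH2:6]=[N+:5](C)[N-:7]C(=O)OC`, which bears N5, C6 and N7, and partner B is `C/[CH:4]=[CH:3]/C=O`, which bears C3 and C4.

Reading the drawing: N5 bears the positive charge and a methyl group, N7 bears the negative charge and the ester group, and C6 is the methylene end. C3 carries the formyl group and C4 carries a methyl group. C6-C4 and N7-C3 form. C6-N5 drops to a single bond, and C4-C3 drops to a single bond as well. The product as drawn holds a five-membered ring. The transition state under study is endo, with the formyl group s-cis to the C4-C3 double bond.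

The forecaster mistook C6 for the nucleophilic end of the dipole, which in an azomethine imine is the terminal nitrogen, N7, and it reasoned that C4 would carry a positive polarization from the conjugated aldehyde. It reasoned that the lone pair on N7 would be delocalized into the ester carbonyl, and it judged that C3 would be only weakly electrophilic. From that it expected C6-C4 to be considerably more advanced than N7-C3, and it expected C6-C4 to be the shorter of the two. The forecaster guessed one distance for each forming bond.

For the height, the forecaster thought that the ester group would temper the reactivity of a stabilized dipole. It judged that partner B would be only moderately activated, and it inferred a barrier from that mildly matched pair. For the position, the forecaster expected only mild exothermicity from ring formation with a stabilized dipole. It also expected substantial but incomplete bond formation, and it concluded that the transition state should be central.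

Now the geometry. The optimised saddle point has a C6-C4 distance of 2.08 Å at the transition state. The forecast of 2.20 Å for C6-C4 was 0.12 Å too long, which counts as a hit. The other forming bond comes in with an N7-C3 distance of 2.38 Å. The forecast of 2.55 Å for N7-C3 was 0.17 Å too long. For comparison, the finished ring has a C6-C4 distance of 1.55 Å at the product end of the path and an N7-C3 distance of 1.46 Å.

Next, the bonding. The charges are IAO charges and the bond orders are of Wiberg's kind, in the IAO basis, at B3LYP-D3(BJ)/def2-SVP. How far have the bonds come? The saddle point carries a bond order of 0.44 for C6-C4 at the transition state and a bond order of 0.21 for N7-C3. The two drawn double bonds stand at a bond order of 1.34 for C6-N5 and a bond order of 1.44 for C4-C3. C6-C4 has made 44% of its change in bond order, and N7-C3 has made 20% of its change in bond order. The two forming bonds have made 32% of their change in bond order on average. The blind forecast that the transition state would be central does not hold: the transition state is early. At the transition state, C6-C4 is further along than N7-C3, and the path runs in one stage.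

Then the orbitals and the flow of charge. Partner A has the HOMO of partner A at -6.0 eV at B3LYP-D3(BJ)/def2-SVP and the LUMO of partner A at -1.6 eV at B3LYP-D3(BJ)/def2-SVP. Partner B has the HOMO of partner B at -6.9 eV at B3LYP-D3(BJ)/def2-SVP and the LUMO of partner B at -1.8 eV at B3LYP-D3(BJ)/def2-SVP. The gap from the HOMO of partner A to the LUMO of partner B at B3LYP-D3(BJ)/def2-SVP, 4.3 eV, is smaller than the gap from the HOMO of partner B to the LUMO of partner A at B3LYP-D3(BJ)/def2-SVP, 5.3 eV. In the calculation, partner A has given up 0.10 e of charge at the transition state, and partner B has taken up 0.10 e of charge at the transition state.

Energies come last in these notes. Here the level is ωB97M-V/def2-TZVP//B3LYP-D3(BJ)/def2-SVP in the gas phase, energies are told in electronic energy and a barrier is measured from the complex of the two partners, save where something else is named. On the cost of reshaping the partners, the electronic distortion energy of partner A at B3LYP-D3(BJ)/def2-SVP in the gas phase, 10.4 kcal/mol, and that of partner B, 9.5 kcal/mol, are about the same. Opposite that cost stands an electronic interaction energy of -22.8 kcal/mol between the two distorted partners at the transition state at B3LYP-D3(BJ)/def2-SVP in the gas phase. For the climb itself, keeping the structures of the saddle point and of the minima on both sides as B3LYP-D3(BJ)/def2-SVP gave them, the barrier in electronic energy above the complex of the two partners in the gas phase is 7.3 kcal/mol at B3LYP-D3(BJ)/def2-SVP, 10.9 kcal/mol at M06-2X/6-311+G(d,p), 9.4 kcal/mol at M06-2X/6-31G(d), 5.2 kcal/mol at PBE0-D3(BJ)/def2-SVP and 11.4 kcal/mol at ωB97M-V/def2-TZVP. The blind forecast of 14.0 kcal/mol for the barrier in electronic energy above the complex of the two partners at ωB97M-V/def2-TZVP//B3LYP-D3(BJ)/def2-SVP in the gas phase was 2.6 kcal/mol too high.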